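Notes to self, starting from the drawing: `C[C:8]#[N+:1][N-:10][C:5](C(F)(F)F)=[C:2](C)[CH3:3]>>C/[CH:8]=[N:1]/[N:10]=[C:5](/C(F)(F)F)[C:2](C)=[CH2:3]`. On the left, C8 carries a methyl group and is triple-bonded to N1. N1 is joined to N10, and N10 to C5. C5 bears the trifluoromethyl group and is double-bonded to C2. C2 carries two methyl groups, and C3, with its H3, belongs to one of them. C8 has no hydrogen as drawn, and the right side gives it H3.

The step drawn here, read from left to right, is a [1,6] shift of hydrogen from a methyl group, cis to the dipole on the far carbon of the vinyl group, to the nitrile carbon of an N-vinyl nitrile imine, giving an azine. This shift is one of two rival steps of this nitrile imine, and this calculation does not show it to beat the other, ring closure to a 4H-pyrazole.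

Bookkeeping from the drawing: H3-C8 forms and H3-C3 breaks, both in the same step. Between those two carbons the chain has to reorganise. C3-C2 rises to a double bond, C2-C5 drops to a single bond, C5-N10 rises to a double bond, and N1-C8 goes from triple to double. That leaves me with open questions. Where does H3 sit at the saddle point, nearer C3 or nearer C8? How far has each of its two bonds come? What has happened along the chain by then? Does H3 carry charge across? How high is the climb, and where does the step end?

Start with the geometry. The computed saddle point has a single imaginary frequency of 1235i cm-1, and there H3-C8 at the transition state, 1.39 Å, is longer than H3-C3, 1.33 Å. For scale, the reactant has H3-C3 at 1.11 Å at the reactant end of the path, and the other side has H3-C8 at 1.10 Å at the product end of the path.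

Now for how far each bond has come. Here the charges are IAO charges and the bond orders are of Wiberg's kind, in the IAO basis, at B3LYP-D3(BJ)/def2-SVP. In the calculation, H3-C8 stands at 45% of its change in bond order at the transition state, and H3-C3 stands at 46% of its change in bond order. Put as a single statement, at the transition state, H3-C3 and H3-C8 are about equally far along. The optimised structure also comes with a synchronicity of 0.98 at the transition state.

On to the chain. The saddle point has a C3-C2 bond order of 1.28 at the transition state and a C5-N10 bond order of 1.30. Beside them stand a C2-C5 bond order of 1.44 and an N1-C8 bond order of 1.97.

And the charge on the migrating atom? The calculation has H3 with a charge of 0.13 e at the reactant end of the path and H3 with a charge of 0.13 e at the transition state.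

Placing the saddle point on the path: the saddle point is central, and the path runs in one stage.

Now the height of the climb. What follows is free energy (low modes after Grimme, 1 M) at ωB97X-D/def2-TZVP on geometries from B3LYP-D3(BJ)/def2-SVP in the gas phase, with each barrier counted from the minimum at the reactant end of the path, wherever nothing else is named. The calculation gives this step a 19.9 kcal/mol barrier above the minimum at the reactant end of the path, in free energy (low modes after Grimme, 1 M) at ωB97X-D/def2-TZVP//B3LYP-D3(BJ)/def2-SVP in the gas phase. As computed, the step closes with a -23.1 kcal/mol reaction energy between the minima at the two ends of the path, in free energy (low modes after Grimme, 1 M) at ωB97X-D/def2-TZVP//B3LYP-D3(BJ)/def2-SVP in the gas phase.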